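`c1ccc([N-:3][N+:6]#[CH:7])cc1.C[C:2]#[C:5]c1ccoc1>>C[c:2]1[n:3](-c2ccccc2)[n:6][cH:7][c:5]1-c1ccoc1`

`c1ccc([N-:3][N+:6]#[CH:7])cc1.C[C:2]#[C:5]c1ccco1>>C[c:2]1[n:3](-c2ccccc2)[n:6][cH:7][c:5]1-c1ccco1`

The pair shown is made of two reactions of a single class: each time, from left to right as drawn, a 1,3-dipolar cycloaddition of a nitrile imine to an alkyne.

The single change between the two structures is the carbon of the furan ring that carries the alkyne: in the 3-furyl member it is the ring carbon one atom removed from the ring oxygen, in the 2-furyl member the ring carbon bonded to that oxygen. The left-hand side of each reaction holds two molecules. One is the nitrile imine shared by both members, a chain of N3, N6 and C7, with a phenyl group and a negative formal charge on N3, a positive formal charge on N6, a hydrogen on C7 and a triple bond C7-N6. The other is an alkyne with a triple bond C5-C2, a methyl group on C2 and the furyl group on C5. The right-hand side of each reaction is one molecule with a ring of five atoms: C2, N3, N6, C7 and C5. Two bonds are new there: C7-C5 and N3-C2. The triple bonds C7-N6 and C5-C2 are gone, each pair of atoms now joined by a ring bond, and the right-hand side carries no formal charges. The furyl group is on C5 on both sides, directly on an atom whose bonds change; its ring oxygen is two bonds from C5 in the 2-furyl member and three bonds from C5 in the 3-furyl member.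

For both members the reaction energy is taken between the separate, relaxed molecules of the two sides, right-hand side less left-hand side; the level B3LYP-D3(BJ)/def2-SVP and the gas phase are common to the four reaction energies; reaction energies are ranked with their signs, the more negative being the lower, and not ranked at 1.0 kcal/mol or less apart; neither kind of energy has structures of its own: structures and harmonic frequencies are those of B3LYP-D3(BJ)/def2-SVP; a molecule's zero-point-corrected energy takes in, beside the electronic energy, the energy that its harmonic vibrations keep at absolute zero. The 3-furyl member's reaction energy in electronic energy amounts to -103.8 kcal/mol, the 2-furyl member's to -105.5 kcal/mol; the difference comes to 1.7 kcal/mol, and the lower value belongs to the 2-furyl member. Taken in the zero-point-corrected energy, the reaction energy is -97.7 kcal/mol in the 3-furyl member's case and -99.5 kcal/mol in the 2-furyl member's: the 2-furyl member is lower in reaction energy by 1.8 kcal/mol. The 2-furyl member's reaction energy less the 3-furyl member's equals the energy of an exchange on paper, in which the 2-furyl member's reaction runs forwards and the 3-furyl member's backwards. The 3-furyl member's reaction energy shifts by +6.1 kcal/mol between electronic energy and the zero-point-corrected energy; the 2-furyl member's shifts by +6.0 kcal/mol; with its sign, the difference is -1.7 kcal/mol before and -1.8 kcal/mol after the change, 0.1 kcal/mol apart. From 199 reactions of this class 190 pairs were formed and counted: a pair's difference changes by a median of 0.1 kcal/mol, against 5.9 kcal/mol for a reaction energy alone, both as sizes; in eight pairs out of ten the change is 0.4 kcal/mol or less; 136 pairs can be ranked in electronic energy, and in the zero-point-corrected energy the ranking is unchanged in 135, reversed in none and lost, as too close, in 1; this pair was itself counted for the class. Looking ahead to the next pair of this class, the difference in electronic energy is kept as the estimate in the zero-point-corrected energy, with 0.4 kcal/mol either way covering eight cases out of ten; in 135 of the 136 ranked pairs the lower member stays the same; a difference changes by 0.1 kcal/mol in the median, a reaction energy on its own shifts by 5.9 kcal/mol: at least twice as much; agreement between the two settings is counted; the accuracy of the harmonic treatment is a separate matter. Held against that rule, this pair's difference changes by 0.1 kcal/mol, within the rule's 0.4 kcal/mol; and the 2-furyl member keeps the lower reaction energy from electronic energy to the zero-point-corrected energy.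

How often such an estimate holds was counted on some computed cases of the class; for further cases it may hold less often.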